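For the step `O=C1CC[N+:8](=[CH2:1])[N-:3]1.Fc1ccc([C:9]#[CH:4])cc1>>O=C1CC[N:8]2[CH2:1][CH:4]=[C:9](c3ccc(F)cc3)[N:3]12`, how high is the barrier and what does the transition state look like?

On seeing the structures, the forecaster reasoned that the iminium-type carbon C1 should be the electrophilic end of the dipole. It reasoned that the terminal carbon C4 with its one hydrogen should be the more exposed and more nucleophilic end of the alkyne. The forecaster thought that C4 should also carry the larger frontier coefficient. The forecaster judged that the carbonyl group beside N3 should temper the nucleophilicity of that nitrogen. It expected the aryl ring to shield C9. The forecaster concluded that C1-C4 should be the shorter of the two forming bonds at the transition state and N3-C9 the considerably longer one.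

For the barrier, the forecaster argued that the linear carbon framework of the alkyne must begin to bend, which should cost energy. It also expected the carbonyl group to stabilise the dipole and so to raise the electronic barrier somewhat. The forecaster reasoned that bringing two molecules together should add an entropic penalty to the free energy. From these terms the forecaster inferred a single figure for the barrier in free energy. The forecaster pictured both forming bonds as still long and the alkyne as only partly bent. It concluded that the transition state should be early.

The step drawn here, read from left to right, is a 1,3-dipolar cycloaddition of an azomethine imine to an alkyne. Partner A is `[CH2:1]=[N+:8]1CCC(=O)[N-:3]1`, which bears C1, N3 and N8, and partner B is `[CH:4]#[C:9]c1ccc(F)cc1`, which bears C4 and C9. Two bonds form, C1-C4 and N3-C9. C1-N8 drops to a single bond, and the triple bond C4-C9 drops to a double bond. The product has a new five-membered ring beside the five-membered ring of partner A.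

Now the energies. Here the level is ωB97M-V/def2-TZVP//B3LYP-D3(BJ)/def2-SVP in the gas phase, energies are told in free energy (low modes after Grimme, 1 atm) and a barrier is measured from the separated molecules, save where something else is named. The frontier orbitals of the two partners show a gap of 4.9 eV from the HOMO of partner B to the LUMO of partner A at B3LYP-D3(BJ)/def2-SVP and a gap of 5.1 eV from the HOMO of partner A to the LUMO of partner B at B3LYP-D3(BJ)/def2-SVP. The calculation puts the whole step at a reaction energy of -39.6 kcal/mol between the separate, relaxed molecules of the two sides, in free energy (low modes after Grimme, 1 atm) at ωB97M-V/def2-TZVP//B3LYP-D3(BJ)/def2-SVP in the gas phase. For the electronic climb, the 10.8 kcal/mol of electronic energy to distort partner A, the 9.0 kcal/mol of electronic energy to distort partner B and the electronic interaction energy of -16.6 kcal/mol between them add up to the barrier of 3.2 kcal/mol in electronic energy above the separated molecules at B3LYP-D3(BJ)/def2-SVP in the gas phase. In free energy the calculation gives a 23.1 kcal/mol barrier above the separated molecules, in free energy (low modes after Grimme, 1 atm) at ωB97M-V/def2-TZVP//B3LYP-D3(BJ)/def2-SVP in the gas phase. The blind forecast of 24.0 kcal/mol for the barrier in free energy (low modes after Grimme, 1 atm) above the separated molecules at ωB97M-V/def2-TZVP//B3LYP-D3(BJ)/def2-SVP in the gas phase came out 0.9 kcal/mol too high, which counts as a hit.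

Next comes the geometry. The saddle point carries a single imaginary frequency of 374i cm-1. At the carbon end the optimised structure has C1-C4 measuring 2.11 Å at the transition state. The forecast of 2.20 Å for C1-C4 came out 0.09 Å too long, which counts as a hit. At the nitrogen end it has N3-C9 measuring 2.54 Å. The forecast of 2.60 Å for N3-C9 came out 0.06 Å too long, which counts as a hit. The new ring closes with C1-C4 measuring 1.51 Å at the product end of the path and N3-C9 measuring 1.41 Å.

How far has the step come at the saddle point? Charges are IAO charges and bond orders are Wiberg bond orders in the IAO basis, at B3LYP-D3(BJ)/def2-SVP. The forming bonds have a C1-C4 bond order of 0.38 at the transition state and an N3-C9 bond order of 0.17. The old multiple bonds show a C1-N8 bond order of 1.38 and a C4-C9 bond order of 2.46. The two molecules carry a net charge of 0.01 e on partner A at the transition state and a net charge of -0.01 e on partner B at the transition state. Of the stretching of the two forming bonds in the imaginary mode, C1-C4 makes up 86%. C1-C4 has made 37% of its change in bond order at the transition state, and N3-C9 has made 16% of its change in bond order. On average the two forming bonds stand at 26% of their change in bond order. The blind forecast that the transition state would be early holds: the transition state is early.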